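`C=CC[N+:1](=[CH2:9])[O-:8].C1CC1[CH:3]=[CH2:4]>>C=CC[N:1]1[CH2:9][CH2:4][C@@H:3](C2CC2)[O:8]1`

`C=CC[N+:1](=[CH2:9])[O-:8].FC(F)(F)C(F)(F)[CH:3]=[CH2:4]>>C=CC[N:1]1[CH2:9][CH2:4][C@@H:3](C(F)(F)C(F)(F)F)[O:8]1`

One class holds both reactions shown: taken from left to right as drawn, either one is a 1,3-dipolar cycloaddition of a nitrone to an alkene.

The nitrone on the left-hand side is the same in both reactions, `C=CC[N+:1](=[CH2:9])[O-:8]`: N1 bears an allyl group and the formal positive charge, O8 bears the formal negative charge, and C9 is the methylene carbon double-bonded to N1. Its partner on the left-hand side is in each case an alkene with the double bond C4-C3, in which C4 is a terminal methylene carbon and C3 carries one substituent. In the cyclopropyl member this partner is `C1CC1[CH:3]=[CH2:4]`, and in the pentafluoroethyl member it is `FC(F)(F)C(F)(F)[CH:3]=[CH2:4]`.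

The right-hand side of each reaction is a single molecule, `C=CC[N:1]1[CH2:9][CH2:4][C@@H:3](C2CC2)[O:8]1` in the cyclopropyl member and `C=CC[N:1]1[CH2:9][CH2:4][C@@H:3](C(F)(F)C(F)(F)F)[O:8]1` in the pentafluoroethyl member. It has a five-membered ring running through N1, C9, C4, C3 and O8, and it carries no formal charges. The right-hand side has two bonds that the left-hand side lacks, C9-C4 and O8-C3. C9-N1 drops to a single bond, and C4-C3 drops to a single bond.

The one group that is changed is the substituent on C3: a cyclopropyl group in one member, and in the other a pentafluoroethyl group, attached through a carbon that bears two fluorines and a trifluoromethyl group. On the left-hand side this group stands on an alkene carbon, and on the right-hand side on the ring carbon bonded to O8, an atom whose bonds change.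

What is compared throughout is the reaction energy at B3LYP-D3(BJ)/def2-SVP in the gas phase; both reaction energies are defined alike: the difference between the separate, relaxed molecules of the two sides, with the left-hand side subtracted; the same structures, optimised at B3LYP-D3(BJ)/def2-SVP, are used for both kinds of energy, and the harmonic frequencies come from that level; lower means more negative or less positive, and a lower member is named only where the two differ by more than 1.0 kcal/mol; the conditions behind a free energy are an ideal gas at 1 atm for each molecule, and 298.15 K; both reactions join two molecules into one; the entropy lost with the free motion of two molecules enters only the free energy, with a plus sign.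

In electronic energy the reaction energy of the cyclopropyl member is -31.9 kcal/mol and that of the pentafluoroethyl member -35.0 kcal/mol; the pentafluoroethyl member's reaction energy is the lower of the two, by 3.1 kcal/mol.

The cyclopropyl member has a reaction energy of -14.5 kcal/mol in free energy, the pentafluoroethyl member one of -16.7 kcal/mol: a difference of 2.2 kcal/mol, and the pentafluoroethyl member lies lower.

On paper, the pentafluoroethyl member's reaction forwards and the cyclopropyl member's backwards add up to an exchange, whose energy is the pentafluoroethyl member's reaction energy less the cyclopropyl member's.

From electronic energy to free energy, +17.4 kcal/mol is the shift of the cyclopropyl member's reaction energy and +18.3 kcal/mol that of the pentafluoroethyl member's; the difference between the two changes by 0.9 kcal/mol, from -3.1 kcal/mol to -2.2 kcal/mol.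

For 286 pairs from 353 reactions of the class, one reaction energy shifts by 17.5 kcal/mol and a pair's difference by 0.5 kcal/mol (median sizes); in eight pairs out of ten the difference changes by 1.0 kcal/mol at most; ranking is possible in electronic energy for 195 pairs: in free energy the ranking comes out the same in 174, opposite in none, too close to call in 21; this pair is part of that count.

Given a further pair from this class, estimate the difference in free energy by the one in electronic energy; eight times out of ten the two lie within 1.0 kcal/mol; the lower member stays the lower in 174 of 195 pairs that can be ranked; the 0.5 kcal/mol of a difference compares with 17.5 kcal/mol for a reaction energy on its own: at least double; the counts compare one setting with the other and give no verdict on the harmonic treatment.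

Carried over unchanged, this pair's difference would be off by 0.9 kcal/mol, within the 1.0 kcal/mol allowed; the pentafluoroethyl member stays the lower member, in electronic energy and in free energy.

How often such an estimate holds was counted on some computed cases of the class; for further cases it may hold less often.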